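`CC[C:6](=O)[N:2](C)/[CH:1]=[N:9]/c1cccc(Cl)c1`

I start with what is drawn. C6 is a carbonyl carbon with an ethyl group on it. C6 sits on N2, and N2 also carries a methyl group. N2 is joined to C1, a carbon with one hydrogen. C1 is double-bonded to N9, and N9 carries a chlorophenyl ring. The step as drawn is `CC[C:6](=O)[N:2](C)/[CH:1]=[N:9]/c1cccc(Cl)c1>>CC[C:6](=O)[N:9](c1cccc(Cl)c1)/[CH:1]=[N:2]/C`.

As drawn, from left to right, this step is a 1,3-shift of an acyl group between the two nitrogens of an amidine.

I commit to the bond changes. C6-N9 forms and C6-N2 breaks. N2-C1 rises to a double bond, and C1-N9 drops to a single bond. The methyl group ends up on the imine nitrogen, and the ring ends up beside the acyl group.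

What would one expect from these structures alone? The forecaster pictured N9 attacking C6 with its lone pair in a closed cycle of C6, N2, C1 and N9. It reasoned that C6 would pass through a tetrahedral-like geometry. It expected the amide conjugation at N2 to be lost on the way. The forecaster concluded that these costs would make up the barrier.

Then the two ends. The forecaster reasoned that the reactant would keep a planar amide at N2 and a ring conjugated with the double bond at N9. It argued that the product would put the acyl group and the ring on one nitrogen. It thought the ring would then twist out of the amide plane and lose conjugation. It assumed the methyl group on the new imine nitrogen would gain little. The forecaster concluded that the product would lie uphill of the reactant.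

Now I need energies, and I fix their terms: unless something else is named, an energy here is an electronic energy at ωB97M-V/def2-TZVP on geometries from B3LYP-D3(BJ)/def2-SVP in the gas phase and a barrier is counted from the reactant at its lowest located minimum.

How high is the saddle point? The calculation arrives at a barrier of 40.6 kcal/mol above the reactant at its lowest located minimum, in electronic energy at ωB97M-V/def2-TZVP//B3LYP-D3(BJ)/def2-SVP in the gas phase.

On the height of that climb: the blind forecast of 30.0 kcal/mol for the barrier in electronic energy above the reactant at its lowest located minimum at ωB97M-V/def2-TZVP//B3LYP-D3(BJ)/def2-SVP in the gas phase lies 10.6 kcal/mol under the calculated value.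

I keep the geometries next and change only the method. One set of structures, the saddle point and the minima on both sides as optimised at B3LYP-D3(BJ)/def2-SVP, gives a barrier in electronic energy above the reactant at its lowest located minimum in the gas phase of 38.8 kcal/mol at B3LYP-D3(BJ)/def2-SVP, 38.1 kcal/mol at PBE0-D3(BJ)/def2-SVP, 39.7 kcal/mol at ωB97X-D/def2-SVP and 40.6 kcal/mol at ωB97M-V/def2-TZVP.

I take the shifts one at a time. With B3LYP-D3(BJ)/def2-SVP as the reference, PBE0-D3(BJ)/def2-SVP//B3LYP-D3(BJ)/def2-SVP moves the barrier, counted from the reactant at its lowest located minimum, by no more than 0.7 kcal/mol, in electronic energy in the gas phase: the two values count as about the same. With B3LYP-D3(BJ)/def2-SVP as the reference, ωB97X-D/def2-SVP//B3LYP-D3(BJ)/def2-SVP moves the barrier, counted from the reactant at its lowest located minimum, by no more than 0.9 kcal/mol, in electronic energy in the gas phase: the two values count as about the same.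

That leaves the place where the step leads. The path ends with a reaction energy of 4.7 kcal/mol between the minima at the two ends of the path, in electronic energy at ωB97M-V/def2-TZVP//B3LYP-D3(BJ)/def2-SVP in the gas phase. The geometry method gives a reaction energy of 5.5 kcal/mol between the minima at the two ends of the path, in electronic energy at B3LYP-D3(BJ)/def2-SVP in the gas phase. I also note a reaction energy of 8.6 kcal/mol between the reactant and the product, each at its lowest located minimum, in electronic energy at ωB97M-V/def2-TZVP//B3LYP-D3(BJ)/def2-SVP in the gas phase.

The blind forecast of 2.0 kcal/mol for the reaction energy in electronic energy between the reactant and the product, each at its lowest located minimum at ωB97M-V/def2-TZVP//B3LYP-D3(BJ)/def2-SVP in the gas phase lies 6.6 kcal/mol under the calculated value.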